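What first meets the eye is the reaction as drawn, `C[C:2]#[N+:4][CH2-:1].C/[CH:9]=[CH:5]\CC#N>>C[C:2]1=[N:4][CH2:1][C@@H:9](C)[C@H:5]1CC#N`. As drawn, from left to right, this step is a 1,3-dipolar cycloaddition of a nitrile ylide to an alkene. Partner A is `[CH2-:1][N+:4]#[C:2]C`, which bears C1, C2 and N4, and partner B is `C/[CH:9]=[CH:5]\CC#N`, which bears C5 and C9. In partner A the methylene end C1 carries the negative formal charge and is bonded to N4, which carries the positive formal charge; N4 is bonded to C2, which bears a methyl group. In partner B the two alkene carbons are C5, which bears a cyanomethyl group, and C9, which bears a methyl group. The two new bonds are C2-C5 and C1-C9, and C5-C9 drops to a single bond. The product is a five-membered ring holding one nitrogen atom in a carbon-nitrogen double bond.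

The forecaster judged C1, the carbanion end, to be the more electron-rich and more reactive terminus of partner A. The forecaster judged partner B to be essentially unactivated, since the methylene spacer would insulate the cyano group. From this the forecaster expected the C1-C9 bond to be considerably more advanced than C2-C5 at the transition state. C1 should reach roughly bonding-approach distance, and C2 should still hover well out. The forecaster argued that the dipole would have to bend as the ring formed, and that this reorganisation would be part of the barrier. The forecaster reasoned that partner A would bend readily and that its high-lying filled orbital would interact well with partner B. That ease should keep the barrier from the complex of the two partners down. The forecaster reasoned that the step would be strongly exothermic because two sigma bonds and a ring would replace a pi bond and a dipole. The transition state should therefore lie early on the path, with both forming bonds still long.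

The optimised saddle point has a C2-C5 distance of 2.44 Å at the transition state. The forecast of 2.65 Å for C2-C5 proved 0.21 Å too long. At the methylene end of partner A the same structure has a C1-C9 distance of 2.44 Å. The forecast of 2.25 Å for C1-C9 proved 0.19 Å too short. The finished ring has a C2-C5 distance of 1.53 Å at the product end of the path and a C1-C9 distance of 1.55 Å.

For the bonding itself, by bond order is meant the Wiberg bond order in the IAO basis, by charge the IAO charge, at B3LYP-D3(BJ)/def2-SVP. The saddle point carries C2-C5 with a bond order of 0.23 at the transition state and C1-C9 with a bond order of 0.26. Within the two partners the calculation has C5-C9 with a bond order of 1.64 and C1-N4 with a bond order of 1.43. How far have the two new bonds come? C2-C5 has covered 24% of the way to its product bond order, and C1-C9 has covered 26% of the way to its product bond order. The two forming bonds have made 25% of their change in bond order on average, and the structure has a synchronicity of 0.95 at the transition state. C1-C9 and C2-C5 are about equally far along at the transition state. On the position of the saddle point along the path, the blind forecast that the transition state would be early holds: the saddle point is early. Seen from end to end, the path has a single stage.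

Now the energies: unless something else is named, an energy here is an electronic energy with zero-point energy at ωB97M-V/def2-TZVP on geometries from B3LYP-D3(BJ)/def2-SVP in the gas phase and a barrier is counted from the complex of the two partners. The price of reshaping each partner for the saddle point comes next. The electronic distortion energy of partner B at B3LYP-D3(BJ)/def2-SVP in the gas phase, 6.0 kcal/mol, is smaller than that of partner A, 11.3 kcal/mol. Set against this distortion stands an electronic interaction energy of -15.5 kcal/mol between the two distorted partners at the transition state at B3LYP-D3(BJ)/def2-SVP in the gas phase. The frontier orbitals of the two partners are the next question. The gap from the HOMO of partner B to the LUMO of partner A at B3LYP-D3(BJ)/def2-SVP, 7.3 eV, is larger than the gap from the HOMO of partner A to the LUMO of partner B at B3LYP-D3(BJ)/def2-SVP, 5.1 eV. For the step as a whole, the calculation has a reaction energy of -67.1 kcal/mol at ωB97M-V/def2-TZVP//B3LYP-D3(BJ)/def2-SVP in the gas phase, in electronic energy with zero-point energy, between the minima at the two ends of the path. What remains is the height of the climb to the saddle point. Across the methods tried, the barrier in electronic energy with zero-point energy above the complex of the two partners in the gas phase, always with the saddle point and the minima on both sides as optimised at B3LYP-D3(BJ)/def2-SVP, comes to 8.8 kcal/mol at B3LYP-D3(BJ)/def2-SVP, 7.9 kcal/mol at B3LYP-D3(BJ)/6-31G(d), 8.9 kcal/mol at M06-2X/6-31G(d), 10.8 kcal/mol at ωB97X-D/def2-SVP and 10.8 kcal/mol at ωB97M-V/def2-TZVP. The blind forecast of 10.5 kcal/mol for the barrier in electronic energy with zero-point energy above the complex of the two partners at ωB97M-V/def2-TZVP//B3LYP-D3(BJ)/def2-SVP in the gas phase proved 0.3 kcal/mol too low, which counts as a hit.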